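`C/[CH:4]=[CH:9]/[CH:2]=[CH2:5].CNC(=O)[CH:8]=[CH2:6]`

Two new bonds have to be made here: C5-C6 forms and C4-C8 forms. They join the ends of the diene `[CH2:5]=[CH:2]/[CH:9]=[CH:4]/C` to the two alkene carbons of the amide `[CH2:6]=[CH:8]C(=O)NC`. Inside the diene, C5-C2 drops to a single bond and C9-C4 drops to a single bond, while C2-C9 rises to a double bond. In the amide partner, C6-C8 drops to a single bond. The product `CNC(=O)[C@H:8]1[CH2:6][CH2:5][CH:2]=[CH:9][C@@H:4]1C` is a cyclohexene that carries the methyl group on C4 and the amide group on C8, on neighbouring ring carbons. At the saddle point the reacting atoms form a ring of six, the diene is s-cis, and the approach is exo.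

How high is the climb to that saddle point? And what does that number mean once the kind of energy or the method is changed? A convention comes first: the level is ωB97M-V/def2-TZVP//B3LYP-D3(BJ)/def2-SVP in the gas phase and the energies are given in electronic energy, unless something else is named; a barrier is counted from the separated molecules.

With that settled, the calculation finds a barrier of 17.0 kcal/mol in electronic energy above the separated molecules at ωB97M-V/def2-TZVP//B3LYP-D3(BJ)/def2-SVP in the gas phase. This is the bare number, with the nuclei treated as standing still.

Zero-point energy is the vibrational energy that a molecule keeps even in its lowest state, when nothing else is left to take away. Once it is included, the same saddle point shows a barrier of 19.2 kcal/mol in electronic energy with zero-point energy above the separated molecules at ωB97M-V/def2-TZVP//B3LYP-D3(BJ)/def2-SVP in the gas phase. The thermal step to enthalpy leads to a barrier of 18.2 kcal/mol in enthalpy above the separated molecules at ωB97M-V/def2-TZVP//B3LYP-D3(BJ)/def2-SVP in the gas phase.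

What happens on the way to free energy? For this pair of molecules, going from electronic energy to free energy (harmonic, 1 atm) at B3LYP-D3(BJ)/def2-SVP in the gas phase raises the barrier, counted from the separated molecules, by 15.5 kcal/mol. The result is a barrier of 32.5 kcal/mol in free energy (harmonic, 1 atm) above the separated molecules at ωB97M-V/def2-TZVP//B3LYP-D3(BJ)/def2-SVP in the gas phase. Softening the treatment of the low vibrations yields a barrier of 33.0 kcal/mol in free energy (low modes after Grimme, 1 atm) above the separated molecules at ωB97M-V/def2-TZVP//B3LYP-D3(BJ)/def2-SVP in the gas phase.

Next comes the method, with the structures left untouched. What does each method make of the same climb? Side by side, on the geometries optimised at B3LYP-D3(BJ)/def2-SVP, the saddle point's and those of the minima on both sides, the barrier in electronic energy above the separated molecules in the gas phase comes to 9.7 kcal/mol at B3LYP-D3(BJ)/def2-SVP, 14.1 kcal/mol at B3LYP-D3(BJ)/def2-TZVP, 7.7 kcal/mol at PBE0-D3(BJ)/def2-SVP and 17.0 kcal/mol at ωB97M-V/def2-TZVP. Measured against the method that supplied the structures, going from B3LYP-D3(BJ)/def2-SVP to B3LYP-D3(BJ)/def2-TZVP//B3LYP-D3(BJ)/def2-SVP, in electronic energy in the gas phase, raises the barrier, counted from the separated molecules, by 4.4 kcal/mol. With the other functional, going from B3LYP-D3(BJ)/def2-SVP to PBE0-D3(BJ)/def2-SVP//B3LYP-D3(BJ)/def2-SVP, in electronic energy in the gas phase, lowers the barrier, counted from the separated molecules, by 1.9 kcal/mol.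

One choice is still open, the standard state. With the change of standard state, the exo saddle point ends at a barrier of 31.1 kcal/mol in free energy (low modes after Grimme, 1 M) above the separated molecules at ωB97M-V/def2-TZVP//B3LYP-D3(BJ)/def2-SVP in the gas phase.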